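`C[C:8]1=[CH:6]CC[CH:5]=[CH:4]1.COC(=O)C[CH:3]=[O:7]`

Six atoms, C6, C3, O7, C5, C4 and C8, form the ring in which the bonds change at the saddle point of the step `C[C:8]1=[CH:6]CC[CH:5]=[CH:4]1.COC(=O)C[CH:3]=[O:7]>>COC(=O)C[C@H:3]1[C@H:6]2CC[C@H:5]([CH:4]=[C:8]2C)[O:7]1`. The step drawn here, read from left to right, is a hetero-Diels-Alder reaction of a diene with a heterodienophile. The diene is a ring of six carbons: C6 and C8 share a double bond, as do C4 and C5, a single bond joins C8 to C4, and C8 carries the methyl group. Two methylene groups close the ring between C5 and C6. In the aldehyde, C3 is double bonded to O7 and carries a methylene group that leads to the ester group.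

Two bonds form: C6-C3 and C5-O7. C8-C4 rises to a double bond, while C6-C8, C4-C5 and C3-O7 each drops to a single bond. In the product, C5 and C6 are linked by three bridges of two atoms each: C3 with O7, C4 with C8, and the two methylene groups. The saddle point treated here is exo. It and the minima on both sides were optimised at B3LYP-D3(BJ)/def2-SVP, and every other level is a single point on those optimised structures.

How high is the barrier at the level of the geometry? What does each other level give on the same structures? And by how much does each differ from the geometry's own level?

Energies are given in electronic energy at B3LYP-D3(BJ)/def2-SVP in the gas phase and a barrier is counted from the separated molecules, unless something else is named. In the calculation the step faces a barrier of 16.2 kcal/mol above the separated molecules, in electronic energy at B3LYP-D3(BJ)/def2-SVP in the gas phase. The next single point removes the dispersion term and keeps the basis set, and it gives a barrier of 26.6 kcal/mol above the separated molecules, in electronic energy at B3LYP/def2-SVP//B3LYP-D3(BJ)/def2-SVP in the gas phase. Keeping the dispersion term and changing the basis set leads to a barrier of 20.6 kcal/mol above the separated molecules, in electronic energy at B3LYP-D3(BJ)/def2-TZVP//B3LYP-D3(BJ)/def2-SVP in the gas phase. Staying with that basis set, another level yields a barrier of 18.0 kcal/mol above the separated molecules, in electronic energy at PBE0-D3(BJ)/def2-TZVP//B3LYP-D3(BJ)/def2-SVP in the gas phase. The last level in the row arrives at a barrier of 22.1 kcal/mol above the separated molecules, in electronic energy at ωB97M-V/def2-TZVP//B3LYP-D3(BJ)/def2-SVP in the gas phase.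

Now the energy of the whole step, from the diene and the aldehyde to the bridged product. The geometry's own level has a -21.9 kcal/mol reaction energy between the separate, relaxed molecules of the two sides, in electronic energy at B3LYP-D3(BJ)/def2-SVP in the gas phase. Removing the dispersion term brings a -13.6 kcal/mol reaction energy between the separate, relaxed molecules of the two sides, in electronic energy at B3LYP/def2-SVP//B3LYP-D3(BJ)/def2-SVP in the gas phase. The second basis set, with the dispersion term back in place, brings a -14.7 kcal/mol reaction energy between the separate, relaxed molecules of the two sides, in electronic energy at B3LYP-D3(BJ)/def2-TZVP//B3LYP-D3(BJ)/def2-SVP in the gas phase. The next single point returns a -24.8 kcal/mol reaction energy between the separate, relaxed molecules of the two sides, in electronic energy at PBE0-D3(BJ)/def2-TZVP//B3LYP-D3(BJ)/def2-SVP in the gas phase. The last one comes to a -23.4 kcal/mol reaction energy between the separate, relaxed molecules of the two sides, in electronic energy at ωB97M-V/def2-TZVP//B3LYP-D3(BJ)/def2-SVP in the gas phase.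

The barriers can now be set against the geometry's own level, in the same order. As for the dispersion term, at B3LYP-D3(BJ)/def2-SVP, in electronic energy, the D3(BJ) dispersion term lowers the barrier, counted from the separated molecules, by 10.4 kcal/mol. Turning to the second basis set, with B3LYP-D3(BJ)/def2-SVP as the reference, B3LYP-D3(BJ)/def2-TZVP//B3LYP-D3(BJ)/def2-SVP gives a barrier, counted from the separated molecules, that is 4.4 kcal/mol higher, in electronic energy in the gas phase. Next in the row, with B3LYP-D3(BJ)/def2-SVP as the reference, PBE0-D3(BJ)/def2-TZVP//B3LYP-D3(BJ)/def2-SVP gives a barrier, counted from the separated molecules, that is 1.8 kcal/mol higher, in electronic energy in the gas phase. Last, with B3LYP-D3(BJ)/def2-SVP as the reference, ωB97M-V/def2-TZVP//B3LYP-D3(BJ)/def2-SVP gives a barrier, counted from the separated molecules, that is 5.9 kcal/mol higher, in electronic energy in the gas phase.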